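The first partner, `[OH:6][CH2:9][OH:1]`, is a methylene carbon, C9, that bears two hydroxyl groups. One of them is O6 with its hydrogen H6, the other is O1. The second partner, `C=C[C:8](=[CH2:2])N`, has a carbon C8 that carries an amino group and a vinyl group and is doubly bonded to the terminal methylene carbon C2.

Which bonds must change? With labels the step is `[OH:6][CH2:9][OH:1].C=C[C:8](N)=[CH2:2]>>[O:6]=[CH2:9].C=C[C:8](N)([OH:1])[CH3:2]`. H6-C2 forms and O1-C8 forms. O6-H6 breaks and C9-O1 breaks. C9-O6 rises to a double bond, and C8-C2 drops to a single bond. The products are `[CH2:9]=[O:6]` and `C=C[C:8]([CH3:2])(N)[OH:1]`. At the transition state the reacting atoms H6, O6, C9, O1, C8 and C2 form a ring of six atoms.

What would one expect from the structures alone? The forecaster reasoned that the amino group on C8 pushes electron density toward C2, so that C2 should take up the proton. It thought that C8 would then be open to attack by O1. The forecaster expected O1 to engage C8 while still bonded to C9, with C9-O1 expected to give way afterwards. The forecaster pictured a path in two parts, a proton transfer that would be followed by the swap of the carbon-oxygen bonds. The heavy atoms should trail the proton, so the forecaster judged the transition state to be central. For the barrier, the forecaster argued that the ring and the many changing bonds should make the step costly, and that the polarisation by the amino group should ease it.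

Two conventions are needed for what comes next: bond orders are Wiberg bond orders in the IAO basis, and unless something else is named, an energy here is an electronic energy at B3LYP-D3(BJ)/def2-SVP in the gas phase, and a barrier is counted from the complex of the two partners.

Where does the top of the path lie, and where does H6 stand there between O6 and C2? In the calculation, 34% into the stretch of the path in which the bonds change, the electronic energy at B3LYP-D3(BJ)/def2-SVP in the gas phase stands at 41.7 kcal/mol above the complex of the two partners; H6-C2 is 1.15 Å long (bond order 0.77), O1-C8 is 2.31 Å long (0.16), O6-H6 is 1.70 Å long (0.13), C9-O1 is 1.59 Å long (0.70). This point is the saddle point itself: the transition state lies at 34% of the stretch of the path in which the bonds change. On its position, the blind forecast that the transition state would be central holds: judged by how far the bond changes have come, the transition state is central.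

How high is the barrier? The path's own level yields a barrier in electronic energy above the complex of the two partners at B3LYP-D3(BJ)/def2-SVP in the gas phase that comes to 41.7 kcal/mol. A single-point energy on the same geometries leads to a barrier in electronic energy above the complex of the two partners at ωB97M-V/def2-TZVP//B3LYP-D3(BJ)/def2-SVP in the gas phase that comes to 44.0 kcal/mol. Regarding the height, the blind forecast of 31.0 kcal/mol for the barrier in electronic energy above the complex of the two partners at B3LYP-D3(BJ)/def2-SVP in the gas phase was 10.7 kcal/mol too low.

Do the bonds change as one or in sequence? For the hydrogen, along the path O6-H6 and H6-C2 change together. For the hydrogen set against the oxygen that arrives at C8, along the path O1-C8 lags behind H6-C2. The same question can be put for the bond that O1 gives up: along the path C9-O1 lags behind O6-H6.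

What remains to look at beyond the saddle point is O1, between C9 and C8. The computed path shows that 74% into the stretch of the path in which the bonds change, the electronic energy at B3LYP-D3(BJ)/def2-SVP in the gas phase stands at 28.8 kcal/mol above the complex of the two partners; H6-C2 is 1.10 Å long (bond order 0.91), O1-C8 is 1.81 Å long (0.60), O6-H6 is 2.01 Å long (0.03), C9-O1 is 1.93 Å long (0.31).

Does this sequence divide the path into parts? The blind forecast that the path would run in two stages does not hold: the path has a single stage.

That leaves the two bonds of O1 relative to each other. The forecast that O1-C8 would change before C9-O1 along the path has the numbers leaning against it: the bond orders put the breaking of C9-O1 ahead, though the lead is not wide enough on every measure for a firm call.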